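How far along its path does the saddle point of this step lie, and does this step go with the others of its class?

Let us begin with what the drawing hands us. The starting molecule is `COC(=O)[C:7]1=[C:1](c2ccco2)[CH2:9][N:2]=[N:3][CH2:6]1`. Walk round its ring: C7, C1, C9, N2, N3, C6, and back to C7, six atoms in all, four carbons and two nitrogens. C7 carries the ester group, a methyl ester joined through its carbonyl carbon. C1 carries a furan ring, attached through the furan carbon next to the furan oxygen. C9 and C6 are methylene carbons and bear two hydrogens each. C9 stands between C1 and N2. C6 stands between C7 and N3. So each nitrogen has one methylene neighbour, and each methylene has, as its other neighbour, a ring carbon that bears a group. The ring holds two double bonds, one joining the two nitrogens and one joining C7 and C1.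

The whole step as drawn is `COC(=O)[C:7]1=[C:1](c2ccco2)[CH2:9][N:2]=[N:3][CH2:6]1>>COC(=O)[C:7]([C:1](c1ccco1)=[CH2:9])=[CH2:6].[N:2]#[N:3]`. As drawn, from left to right, this step is a retro-Diels-Alder loss of dinitrogen from a 3,6-dihydropyridazine to a diene.

Now take the change bond by bond. Two bonds break: C9-N2 and C6-N3. These are the two bonds that tie the nitrogen pair into the ring, and with both gone the ring is open and N2 and N3 leave as a separate molecule, `[N:2]#[N:3]`. N3-N2 rises to a triple bond. C9-C1 rises to a double bond, with C9 as a methylene end. C7-C6 rises to a double bond, with C6 as the other methylene end. C1-C7 drops to a single bond. What remains of the ring is the diene `[CH2:6]=[C:7]([C:1](=[CH2:9])c1ccco1)C(=O)OC`, a chain of four carbons running C9, C1, C7, C6. The ester group stays on C7 and the furan ring stays on C1, so in the diene both groups sit on the two inner carbons, one on each, and the two methylene ends carry hydrogens alone. So the six ring atoms end up in two molecules, four carbons in the diene and two nitrogens in dinitrogen.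

A bond's progress is the share made of its change in Wiberg bond order from end to end of the path; the energies, electronic, in the gas phase, at B3LYP-D3(BJ)/def2-SVP, count from the minimum at the reactant end of the path. 10.5 kcal/mol is the barrier, -31.5 kcal/mol the reaction energy. At the saddle point C9-N2 measures 1.94 Å (bond order 0.51) and C6-N3 measures 1.75 Å (bond order 0.63). There the two breaking bonds have come 40% of their way on the mean; in its class, 274 steps computed alike, the median is 38% and eight of ten lie between 35% and 41%: this step lies at the upper edge of that span, within a point of its end. These steps split at their median reaction energy, -31.5 kcal/mol: the more downhill half has its saddle points at a median of 38%, the other half at 39%: within a point of each other: in this class the two halves do not part; this step is of the more downhill half. Three classes computed alike, in the order of their median reaction energies, each with that median and with the median of how far the bonds have come at its saddle points: this step's own class, 274 steps: -31.5 kcal/mol, 38%; 94 steps of the kind a six-electron ring closure of a dienylketene to a cyclohexa-2,4-dienone: -28.2 kcal/mol, 28%; 210 steps of the kind a Diels-Alder reaction of an azine with an alkene: -7.0 kcal/mol, 42%. Within 3 points of the median of this step's class: there lie eight of ten or more of its steps, and so much a next step of the class has to allow for. For steps of this kind the more reliable ωB97M-V/def2-TZVP puts the reaction energy about 5 kcal/mol lower than B3LYP-D3(BJ)/def2-SVP does, which would make it about -36 kcal/mol for this step. At ωB97M-V/def2-TZVP the median reaction energy for this step's class would be about -36 kcal/mol in place of -31.5 kcal/mol. At ωB97M-V/def2-TZVP the median reaction energy for the Diels-Alder reaction of an azine with an alkene would be about -13 kcal/mol in place of -7.0 kcal/mol.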